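A: How much does the barrier of this step depend on the level of theory?

B: Let us start from the drawing, `CC(C)/[CH:4]=[S+:1]/[O-:9].C/[CH:3]=[CH:5]/c1ccoc1>>CC(C)[C@@H:4]1[S:1][O:9][C@H:3](C)[C@H:5]1c1ccoc1`. On the left, C4 carries an isopropyl group and a hydrogen and is double-bonded to S1, which carries O9; S1 has a formal plus charge and O9 a formal minus charge. In the alkene, C3 carries a methyl group and C5 carries a furan ring. The new bonds are C4-C5 and O9-C3. C5-C3 drops to a single bond, and C4-S1 drops to a single bond as well. The product has a ring of five atoms: C4, S1, O9, C3 and C5.

As drawn, from left to right, this step is a 1,3-dipolar cycloaddition of a sulfine (a thiocarbonyl oxide) to an alkene.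

At the saddle point the reacting atoms form a ring of five atoms, and with methyl as the reference group its shape is endo. The saddle point and the minima on both sides were optimised at B3LYP-D3(BJ)/def2-SVP, and every other level is a single point on those structures. That leaves two open questions. What does each other level do to the barrier, and how high is the barrier at each one? The level is B3LYP-D3(BJ)/def2-SVP in the gas phase and the energies are given in electronic energy, unless something else is named; a barrier is counted from the separated molecules.

Take the shifts first. Three of the other levels share one basis set, and we go through them in turn. Set against B3LYP-D3(BJ)/def2-SVP, B3LYP/6-31G(d)//B3LYP-D3(BJ)/def2-SVP raises the barrier, counted from the separated molecules, by 12.6 kcal/mol, both in electronic energy in the gas phase. Now the second of the three: set against B3LYP-D3(BJ)/def2-SVP, B3LYP-D3(BJ)/6-31G(d)//B3LYP-D3(BJ)/def2-SVP moves the barrier, counted from the separated molecules, by 0.6 kcal/mol, which counts as about the same, both in electronic energy in the gas phase. The third of them completes this group: set against B3LYP-D3(BJ)/def2-SVP, M06-2X/6-31G(d)//B3LYP-D3(BJ)/def2-SVP raises the barrier, counted from the separated molecules, by 3.3 kcal/mol, both in electronic energy in the gas phase. Two levels remain, which share a name and differ in basis set. Next, set against B3LYP-D3(BJ)/def2-SVP, ωB97X-D/def2-SVP//B3LYP-D3(BJ)/def2-SVP raises the barrier, counted from the separated molecules, by 4.9 kcal/mol, both in electronic energy in the gas phase. Finally, set against B3LYP-D3(BJ)/def2-SVP, ωB97X-D/def2-TZVP//B3LYP-D3(BJ)/def2-SVP raises the barrier, counted from the separated molecules, by 14.0 kcal/mol, both in electronic energy in the gas phase.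

And how high is the barrier itself at each level? Keeping the structures of the saddle point and of the minima on both sides as B3LYP-D3(BJ)/def2-SVP gave them, the barrier in electronic energy above the separated molecules in the gas phase is 6.9 kcal/mol at B3LYP-D3(BJ)/def2-SVP, 19.5 kcal/mol at B3LYP/6-31G(d), 7.6 kcal/mol at B3LYP-D3(BJ)/6-31G(d), 10.3 kcal/mol at M06-2X/6-31G(d), 11.9 kcal/mol at ωB97X-D/def2-SVP and 21.0 kcal/mol at ωB97X-D/def2-TZVP.

Now the other end of the step, where the product stands against the two starting molecules. How does that energy read, level by level? The calculation arrives at a reaction energy of -43.0 kcal/mol in electronic energy between the separate, relaxed molecules of the two sides at B3LYP-D3(BJ)/def2-SVP in the gas phase. Next stands a reaction energy of -31.4 kcal/mol in electronic energy between the separate, relaxed molecules of the two sides at B3LYP/6-31G(d)//B3LYP-D3(BJ)/def2-SVP in the gas phase. Then comes a reaction energy of -42.2 kcal/mol in electronic energy between the separate, relaxed molecules of the two sides at B3LYP-D3(BJ)/6-31G(d)//B3LYP-D3(BJ)/def2-SVP in the gas phase. The third level of the shared basis set has a reaction energy of -52.0 kcal/mol in electronic energy between the separate, relaxed molecules of the two sides at M06-2X/6-31G(d)//B3LYP-D3(BJ)/def2-SVP in the gas phase. After it stands a reaction energy of -49.7 kcal/mol in electronic energy between the separate, relaxed molecules of the two sides at ωB97X-D/def2-SVP//B3LYP-D3(BJ)/def2-SVP in the gas phase. The series closes with a reaction energy of -32.4 kcal/mol in electronic energy between the separate, relaxed molecules of the two sides at ωB97X-D/def2-TZVP//B3LYP-D3(BJ)/def2-SVP in the gas phase.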